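`F[C:6](=[CH2:8])[CH:2]=[O:5].CC(C)(C)O/[CH:1]=[CH:9]\C`

I start with what sits where. Fluorine sits on C6, the carbon between the methylene end C8 and the carbonyl carbon C2, which carries O5. In the other partner, a tert-butoxy group sits on C1 and a methyl group sits on C9. I write the step out: `F[C:6](=[CH2:8])[CH:2]=[O:5].CC(C)(C)O/[CH:1]=[CH:9]\C>>CC(C)(C)O[C@@H:1]1[O:5][CH:2]=[C:6](F)[CH2:8][C@@H:9]1C`

As drawn, from left to right, this step is a hetero-Diels-Alder reaction of a heterodiene with an alkene.

I read the drawing bond by bond. Two bonds form: C8-C9 and O5-C1. C6-C2 rises to a double bond. C8-C6, C2-O5 and C9-C1 each drop to a single bond. At the transition state the reacting atoms form a ring of six atoms, and the arrangement is exo.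

Now the reasoning from the structures alone. The forecaster reasoned that the ether oxygen would push density onto C9. The forecaster thought that C1 would carry the developing positive charge. The forecaster judged that C8 would be the most electrophilic atom of the heterodiene. So C8-C9 should form first, and O5-C1 should close later. The forecaster expected one transition state and no intermediate. The path should therefore run as a single concerted stage. The forecaster argued that the alkoxy group would stabilise the cationic end well. That should keep the barrier down. With C8-C9 ahead and O5-C1 lagging, the transition state should be early.

I have that down. I turn to the calculation and fix the terms once. The level is B3LYP-D3(BJ)/def2-SVP in the gas phase, the energies are given in electronic energy and a barrier is counted from the complex of the two partners, unless something else is named. By bond order is meant the Wiberg bond order in the IAO basis.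

I watch C8-C9 and O5-C1 from the start of the stretch. 1% of the way along the stretch of the path in which the bonds change, the electronic energy at B3LYP-D3(BJ)/def2-SVP in the gas phase lies 9.0 kcal/mol above the complex of the two partners; C8-C9 measures 2.61 Å (bond order 0.07), O5-C1 measures 2.77 Å (0.03).

Where does the transition state lie? 34% of the stretch of the path in which the bonds change lies before the transition state. The blind forecast that the transition state would be early holds: at the transition state the two forming bonds stand, on average, at 34% of their change in bond order; under 40% counts as early and over 60% as late, so it is early; the per cent of the stretch measures something else, the place on the way.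

How high is the saddle point? The calculation gives a barrier of 24.3 kcal/mol above the complex of the two partners, in electronic energy at ωB97M-V/def2-TZVP//B3LYP-D3(BJ)/def2-SVP in the gas phase. Beside it stands a barrier of 18.3 kcal/mol above the complex of the two partners, in electronic energy at B3LYP-D3(BJ)/def2-SVP in the gas phase. The blind forecast of 13.0 kcal/mol for the barrier in electronic energy above the complex of the two partners at B3LYP-D3(BJ)/def2-SVP in the gas phase turned out 5.3 kcal/mol too low.

Do C8-C9 and O5-C1 change together or one after the other? The blind forecast that C8-C9 would change before O5-C1 along the path holds: along the path C8-C9 changes before O5-C1. At the transition state, C8-C9 is further along than O5-C1. I pin that down with both bonds. C8-C9 has made half of its change by 33% of the stretch of the path in which the bonds change, and O5-C1 has made half of its change by 67% of that stretch.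

Next, the number of stages. The blind forecast that the path would run in one stage holds: the path runs in one stage.

I go back to C8-C9 and O5-C1 once more, at the far edge of the stretch. 100% of the way along the stretch of the path in which the bonds change, the electronic energy at B3LYP-D3(BJ)/def2-SVP in the gas phase lies 13.2 kcal/mol below the complex of the two partners; C8-C9 measures 1.54 Å (bond order 0.97), O5-C1 measures 1.53 Å (0.83). The point at 100% of that stretch is not the path's end: its energy stands 14.0 kcal/mol above the minimum at the product end of the path. The step has a reaction energy that comes to -27.2 kcal/mol between the minima at the two ends of the path, in electronic energy at B3LYP-D3(BJ)/def2-SVP in the gas phase.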